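Seeing `CS[C:3](=[S:9])[O:6][C@@:8]1(c2ccc(C#N)cc2)CC[CH2:1]1>>CS[C:3]([SH:9])=[O:6].N#Cc1ccc([C:8]2=[CH:1]CC2)cc1`, the forecaster thought that the thiocarbonyl sulfur S9 should reach back and pick H1 off C1.

As drawn, from left to right, this step is a Chugaev elimination.

Take the drawing atom by atom. C3 carries a methylthio group, the double-bonded sulfur S9 and the oxygen O6. O6 links C3 to C8, a carbon of a four-membered ring. C8 also carries a benzene ring with a cyano group para to the point of attachment. C1 is a ring neighbour of C8 and holds H1 along with a second hydrogen. As drawn, H1-S9 forms, while H1-C1 and C8-O6 break. C1-C8 rises to a double bond, O6-C3 rises to a double bond and C3-S9 drops to a single bond. The aryl group stays on C8 throughout, and the methylthio group stays on C3. The two remaining ring carbons stay as drawn, and so do the benzene ring and the cyano group. The two products are `CS[C:3](=[O:6])[SH:9]`, which keeps S9 and O6 on C3, and `N#Cc1ccc([C:8]2=[CH:1]CC2)cc1`, where the double bond between C8 and C1 lies in the four-membered ring.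

The forecaster pictured S9, C3, O6, C8, C1 and H1 closing a ring of six atoms at the transition state. The forecaster reasoned that positive charge building at C8 would be stabilised by the aryl ring, even with the cyano group on it. The forecaster argued that this would lower the barrier compared with a simple secondary case. A double bond inside a four-membered ring should raise the product and, to a lesser extent, the transition state. The forecaster concluded that the barrier would come out somewhat below that of the simple secondary case. The forecaster expected H1-C1 to be substantially stretched but unbroken. H1-S9 should be well on its way, with H1 roughly midway between C1 and S9. The forecaster concluded that the transition state as a whole would look central.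

Start with the height of the climb: energies are given in free energy (harmonic, 1 M) at ωB97M-V/def2-TZVP//B3LYP-D3(BJ)/def2-SVP in the gas phase and a barrier is counted from the minimum at the reactant end of the path, unless something else is named. On the geometries optimised at B3LYP-D3(BJ)/def2-SVP, the saddle point's and those of the minima on both sides, the barrier in free energy (harmonic, 1 M) above the minimum at the reactant end of the path in the gas phase comes to 21.8 kcal/mol at B3LYP-D3(BJ)/def2-SVP, 33.2 kcal/mol at M06-2X/6-31G(d), 32.4 kcal/mol at M06-2X/def2-TZVP, 25.8 kcal/mol at PBE0-D3(BJ)/def2-SVP and 31.3 kcal/mol at ωB97M-V/def2-TZVP. The blind forecast of 33.0 kcal/mol for the barrier in free energy (harmonic, 1 M) above the minimum at the reactant end of the path at ωB97M-V/def2-TZVP//B3LYP-D3(BJ)/def2-SVP in the gas phase turned out 1.7 kcal/mol too high, which counts as a hit. The two ends of the path are separated by a -1.7 kcal/mol reaction energy at ωB97M-V/def2-TZVP//B3LYP-D3(BJ)/def2-SVP in the gas phase, in free energy (harmonic, 1 M), between the minima at the two ends of the path.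

The structure at the top of the climb has a single imaginary frequency of 229i cm-1. Begin with the carbon that gives up the hydrogen. The optimised structures show H1-C1 measuring 1.10 Å at the reactant end of the path and then H1-C1 measuring 1.15 Å at the transition state. The forecast of 1.35 Å for H1-C1 turned out 0.20 Å too long.

Now the sulfur that receives the hydrogen. The path ends with H1-S9 measuring 1.35 Å at the product end of the path, and the saddle point has H1-S9 measuring 2.05 Å at the transition state. The forecast of 1.65 Å for H1-S9 turned out 0.40 Å too short.

That leaves the link between the four-membered ring and the oxygen. Here the calculation has C8-O6 measuring 1.45 Å at the reactant end of the path and then C8-O6 measuring 2.23 Å at the transition state. The imaginary mode divides its motion among the same bonds. C8-O6 makes up 64% of the stretching of the three forming and breaking bonds in the imaginary mode, while H1-S9 makes up 33% of the stretching of the three forming and breaking bonds in the imaginary mode, and H1-C1 makes up 4% of the stretching of the three forming and breaking bonds in the imaginary mode.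

How far has each bond travelled at the saddle point? Charges are IAO charges and bond orders are Wiberg bond orders in the IAO basis, at B3LYP-D3(BJ)/def2-SVP. On the oxygen, the computed structures carry a charge of -0.32 e on O6 at the reactant end of the path and then a charge of -0.46 e on O6 at the transition state. On the sulfur, they carry a charge of -0.17 e on S9 at the reactant end of the path and then a charge of -0.22 e on S9 at the transition state. The bonds that are drawn as forming or breaking stand with H1-S9 with a bond order of 0.17, H1-C1 with a bond order of 0.75 and C8-O6 with a bond order of 0.20. Around the rest of the ring, the calculation has C1-C8 with a bond order of 1.16, O6-C3 with a bond order of 1.52 and C3-S9 with a bond order of 1.32. H1-S9 has covered 18% of the way to its product bond order, and H1-C1 has covered 21% of the way to its product bond order. C8-O6 has covered 78% of the way to its product bond order. The three forming and breaking bonds have made 39% of their change in bond order on average. The blind forecast that the transition state would be central does not hold: the saddle point is early.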